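`CC(C)(C)[C:2]#[N+:6][N-:3][CH:9]=[CH2:7]`

A tert-butyl group on C2 and a vinyl group on N3 stand out in the drawing: `CC(C)(C)[C:2]#[N+:6][N-:3][CH:9]=[CH2:7]>>CC(C)(C)[C:2]1=[N:6][N:3]=[CH:9][CH2:7]1`. As drawn, from left to right, this step is a 1,5-electrocyclisation of an N-vinyl nitrile imine.

Start with the left side. The chain runs from the tert-butyl group through C2, N6 and N3 to C9 and C7. C2 carries no hydrogen: its neighbours are the quaternary carbon of the tert-butyl group and N6, to which it is drawn with a triple bond. N6 bears the formal plus charge and N3, next along, the formal minus charge, so the molecule is neutral overall while both nitrogens are charged as drawn. N3 has no hydrogen and is tied to C9 by a single bond. C9 carries one hydrogen and is double-bonded to C7, a methylene end with two hydrogens. The two ends of the chain are therefore C2 and C7, with N6, N3 and C9 between them.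

The drawn change joins those two ends. C2-C7 forms, and it is the one new bond of the step; no bond breaks. C9-C7 drops to a single bond. N3-C9 rises to a double bond. C2-N6, drawn triple on the left, stands as a double bond on the right. What is new on the right is a five-membered ring, closed through C2-C7, with the tert-butyl group still on C2 and the methylene carbon C7 now held between C2 and C9. No hydrogen moves, and both formal charges are gone from the drawing.

B3LYP-D3(BJ)/def2-SVP, gas phase, for energies, geometries and harmonic frequencies alike; in this class one molecule passes through the saddle point, and both barriers count from the reactant at its lowest located minimum. Added here is the change in zero-point energy, the energy that a molecule's vibrations keep even at absolute zero. The barrier goes from 17.3 kcal/mol in electronic energy to 16.5 kcal/mol with zero-point energy: by -0.8 kcal/mol. Four in five of 99 counted reactions of the class show a correction from -0.8 kcal/mol to -0.5 kcal/mol, median -0.7 kcal/mol. Taking 0.7 kcal/mol off the electronic barrier of each of these reactions gave the one with zero-point energy to within 0.2 kcal/mol in at least four cases in five: the margin to keep. 17.3 kcal/mol less 0.7 kcal/mol leaves 16.6 kcal/mol; computed: 16.5 kcal/mol; the gap, 0.1 kcal/mol, lies inside the margin.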